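How much of this reaction can someone work out from the drawn structures alone, and how far off does that estimate land?

Let us begin with what the forecaster could see, and what not. It had the two structures, the bonds that change, the level of theory, the medium and the question. It had no number of the calculation. Partner A is `O=[C:2]=[CH:7]Cl`, which bears C2 and C7, and partner B is `O=[C:3]=[CH:9]C(F)(F)F`, which bears C3 and C9. As drawn, from left to right, this step is a [2+2] cycloaddition of two ketenes to a cyclobutane-1,3-dione.

Read the drawing with me, slowly. Chlorine stands on C7 and the trifluoromethyl group stands on C9, while C2 and C3 each carry an oxygen. The drawn product is a ring of four carbons with two carbonyl groups. The new bonds are C7-C3 and C2-C9. C7-C2 drops to a single bond, and C9-C3 drops to a single bond.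

From that drawing the forecaster built its estimate. The forecaster reasoned that the trifluoromethyl group would make C3 the more electrophilic central carbon. It reasoned that chlorine would withdraw less and leave C7 the better nucleophilic end. The forecaster expected C7-C3 to be well on its way at the transition state, and it expected C2-C9 to remain a long-range contact. It reasoned that the groups on both partners should lower the cost, but it thought that the lost cumulene conjugation and the demands of the ring should still cost energy. The forecaster guessed a figure for the barrier above the preformed complex. The forecaster reasoned that one bond largely made and the other hardly begun would leave the transition state central.

Now to the calculation, and we take the geometry first, one bond at a time. The optimised transition state has C7-C3 measuring 1.82 Å at the transition state. The forecast of 1.85 Å for C7-C3 was 0.03 Å too long, which counts as a hit. The other forming bond is C2-C9 measuring 2.65 Å. The forecast of 2.55 Å for C2-C9 was 0.10 Å too short, which counts as a hit. For scale, the calculation has C7-C3 measuring 1.55 Å at the product end of the path and C2-C9 measuring 1.55 Å.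

Next, how much bonding do those distances carry? The charges are IAO charges and the bond orders are of Wiberg's kind, in the IAO basis, at B3LYP-D3(BJ)/def2-SVP. The transition state carries C7-C3 with a bond order of 0.54 at the transition state and C2-C9 with a bond order of 0.14. The double bonds of the two partners appear as C7-C2 with a bond order of 1.26 and C9-C3 with a bond order of 1.41.

How far along the way does that put the new bonds? C7-C3 has covered 58% of the way to its product bond order, and C2-C9 has covered 15% of the way to its product bond order. On average the two forming bonds stand at 37% of their change in bond order. The blind forecast that the transition state would be central does not hold: the saddle point is early. As for the shape of the path, the path runs in one stage, with a synchronicity of 0.41 at the transition state.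

What about the electrons? Turning to charge, partner A has given up 0.33 e of charge at the transition state, and partner B has taken up 0.33 e of charge at the transition state. Take the atoms of the forming C7-C3 bond one at a time. The reactant end shows a charge of -0.37 e on C7 at the reactant end of the path, and the transition state shows a charge of -0.26 e on C7 at the transition state. For the other atom, the reactant end shows a charge of 0.47 e on C3 at the reactant end of the path, and the transition state shows a charge of 0.35 e on C3 at the transition state. Each partner also has its own frontier orbitals. Partner A has the HOMO of partner A at -6.6 eV at B3LYP-D3(BJ)/def2-SVP and the LUMO of partner A at -2.2 eV at B3LYP-D3(BJ)/def2-SVP. Partner B has the HOMO of partner B at -7.6 eV at B3LYP-D3(BJ)/def2-SVP and the LUMO of partner B at -2.0 eV at B3LYP-D3(BJ)/def2-SVP. Pairing them across the two partners, the gap from the HOMO of partner B to the LUMO of partner A at B3LYP-D3(BJ)/def2-SVP, 5.5 eV, is larger than the gap from the HOMO of partner A to the LUMO of partner B at B3LYP-D3(BJ)/def2-SVP, 4.5 eV.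

Only now does energy enter the account, and it helps to fix the convention before any figure. For the energies, what follows is electronic energy with zero-point energy at ωB97M-V/def2-TZVP on geometries from B3LYP-D3(BJ)/def2-SVP in the gas phase wherever nothing else is named, with each barrier counted from the complex of the two partners. Each partner must be distorted to reach the transition state, and the electronic distortion energy of partner A at B3LYP-D3(BJ)/def2-SVP in the gas phase, 8.5 kcal/mol, is smaller than that of partner B, 22.8 kcal/mol. Set against that cost stands an electronic interaction energy of -18.5 kcal/mol between the two distorted partners at the transition state at B3LYP-D3(BJ)/def2-SVP in the gas phase. The 8.5 kcal/mol of electronic energy to distort partner A, the 22.8 kcal/mol of electronic energy to distort partner B and the electronic interaction energy of -18.5 kcal/mol between them add up to the barrier of 12.8 kcal/mol in electronic energy above the separated molecules at B3LYP-D3(BJ)/def2-SVP in the gas phase.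

The far end of the path belongs in the account too, and it comes with a -20.6 kcal/mol reaction energy in electronic energy with zero-point energy between the minima at the two ends of the path at ωB97M-V/def2-TZVP//B3LYP-D3(BJ)/def2-SVP in the gas phase. The last energy to name is a barrier in electronic energy with zero-point energy above the complex of the two partners at ωB97M-V/def2-TZVP//B3LYP-D3(BJ)/def2-SVP in the gas phase that comes to 21.2 kcal/mol. The blind forecast of 24.0 kcal/mol for the barrier in electronic energy with zero-point energy above the complex of the two partners at ωB97M-V/def2-TZVP//B3LYP-D3(BJ)/def2-SVP in the gas phase was 2.8 kcal/mol too high.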